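The reaction as drawn is `C[C@H](NC(=O)c1ccc(cc1)-[c:7]1[n:9][n:3][c:10]([n:4][n:11]1)C)C(N[C@@H](CCC)C(O)=O)=O.[CH:2]1=[CH:6][C@H]2C[C@@H]1CC2>>[C@@H]12[C@@H:2]3[C@@H:6]([C@@:7]4(c5ccc(cc5)C(N[C@H](C(=O)N[C@@H](CCC)C(=O)O)C)=O)[N:11]=[N:4][C@@:10]3([N:3]=[N:9]4)C)[C@@H](C1)CC2`. On the tetrazine ring of the substrate, C7 carries a benzene ring, whose para position holds an amide chain, and C10 carries a methyl group. In the norbornene, C6 and C2 are the two alkene carbons, each bearing one hydrogen and each bonded to a bridgehead carbon of the bicycle. This is a cycloaddition of an alkene to a tetrazine, as far as the bicycle that still holds nitrogen.

In the product two new bonds stand, C7-C6 and C10-C2, and C7 and C10 each carry four single bonds. C6-C2 becomes a single bond, as do C7-N11, C7-N9, N4-C10 and C10-N3, while N11-N4 and N3-N9 rise to double bonds. Three questions are open. With a benzene ring on C7 and a methyl group on C10, are the two new bonds equal in length at the saddle point? Which partner gives up charge there? How large is the barrier, and where does the step finish? Both geometries and energies were computed with OrbMol v2, which is a neural network potential. The potential was built to copy ωB97M-V/def2-TZVPD. Energies and geometries both include a correction from a small network taught on similar steps at the potential's target DFT level.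

For the two new bonds, C7-C6 in the transition state, 2.20 Å, is longer than C10-C2, 2.15 Å. Next to those figures stand a C7-C6 distance of 1.56 Å at the path's end and a C10-C2 distance of 1.55 Å at the path's end. In this discussion, Wiberg bond orders and charges stem from GFN2-xTB. How far has each bond changed at the saddle point? The two new bonds show a bond order of 0.27 for C7-C6 at the transition state and a bond order of 0.30 for C10-C2. Between the alkene carbons stands a bond order of 1.52 for C6-C2. At C7 the ring bonds show a bond order of 1.22 for C7-N11 and a bond order of 1.25 for C7-N9. At C10 the ring bonds show a bond order of 1.22 for N4-C10 and a bond order of 1.25 for C10-N3. The two nitrogen-nitrogen bonds stand at a bond order of 1.56 for N11-N4 and a bond order of 1.51 for N3-N9.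

As for the flow of charge between the partners, the norbornene has given up electron density at the saddle point, and the substrate has taken up electron density at the saddle point.

Now the energies. Numbers mean gas-phase electronic energy, measured from the isolated molecules. The calculation puts the step at an 8.2 kcal/mol barrier. On the product side stands an energy of reaction of -29.3 kcal/mol, between the isolated, relaxed molecules of the two sides. The barrier comes from a single initial conformer.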